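Which bonds have to be made and broken here? Read them off the drawing: `CO/[C:3](=[N:9]\C)[N-:2][N+:4]#[C:7]c1cccc([N+](=O)[O-])c1>>CO[c:3]1[n:9](C)[c:7](-c2cccc([N+](=O)[O-])c2)[n:4][n:2]1`. One bond forms, C7-N9, and no bond breaks. On the left you see an open chain. C3 carries the methoxy group and is drawn double to N9, which carries the methyl group. C3 is also joined to N2, which bears a negative formal charge. N2 is joined to N4, which bears a positive formal charge, and N4 is drawn triple to C7, which carries the nitrophenyl ring. On the right, N2, C3, N9, C7 and N4 stand in one five-membered ring, and the formal charges on N2 and N4 are gone.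

The step drawn here, read from left to right, is a ring closure of an N-imidoyl nitrile imine to a 4H-1,2,4-triazole.

What is open? How high is the saddle point above the open chain? Does that height stay put when you go from one kind of energy to another? And what becomes of it when the same geometries meet other levels of theory?

For this case, energies are given in electronic energy at ωB97M-V/def2-TZVP//B3LYP-D3(BJ)/def2-SVP in the gas phase and a barrier is counted from the reactant at its lowest located minimum, unless something else is named. How high, then? The step faces a barrier of 4.8 kcal/mol at ωB97M-V/def2-TZVP//B3LYP-D3(BJ)/def2-SVP in the gas phase, in electronic energy, above the reactant at its lowest located minimum.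

Now walk through the kinds of energy. Bring in zero-point energy and you arrive at a barrier of 4.5 kcal/mol at ωB97M-V/def2-TZVP//B3LYP-D3(BJ)/def2-SVP in the gas phase, in electronic energy with zero-point energy, above the reactant at its lowest located minimum. Move on to enthalpy and you meet a barrier of 4.0 kcal/mol at ωB97M-V/def2-TZVP//B3LYP-D3(BJ)/def2-SVP in the gas phase, in enthalpy, above the reactant at its lowest located minimum.

What is a free energy of activation? It is the gap between the reactant and the saddle point, thermal and entropy terms included, and it is the quantity that enters a rate expression. Here the step costs a barrier of 5.2 kcal/mol at ωB97M-V/def2-TZVP//B3LYP-D3(BJ)/def2-SVP in the gas phase, in free energy (harmonic, 1 atm), above the reactant at its lowest located minimum. Switch the standard state and you read a barrier of 5.2 kcal/mol at ωB97M-V/def2-TZVP//B3LYP-D3(BJ)/def2-SVP in the gas phase, in free energy (harmonic, 1 M), above the reactant at its lowest located minimum. What about the low modes? Their treatment brings you to a barrier of 5.1 kcal/mol at ωB97M-V/def2-TZVP//B3LYP-D3(BJ)/def2-SVP in the gas phase, in free energy (low modes after Grimme, 1 atm), above the reactant at its lowest located minimum. A switch of the standard state, once again, leaves you with a barrier of 5.1 kcal/mol at ωB97M-V/def2-TZVP//B3LYP-D3(BJ)/def2-SVP in the gas phase, in free energy (low modes after Grimme, 1 M), above the reactant at its lowest located minimum.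

Now the level of theory. What do other levels say? In the calculation, on the geometries optimised at B3LYP-D3(BJ)/def2-SVP, the saddle point's and those of the minima on both sides, the barrier in electronic energy above the reactant at its lowest located minimum in the gas phase comes to 5.4 kcal/mol at B3LYP-D3(BJ)/def2-SVP, 5.6 kcal/mol at B3LYP-D3(BJ)/def2-TZVP, 5.7 kcal/mol at PBE0-D3(BJ)/def2-TZVP, 5.5 kcal/mol at ωB97X-D/def2-SVP and 4.8 kcal/mol at ωB97M-V/def2-TZVP. Take the comparisons one at a time. Set against B3LYP-D3(BJ)/def2-SVP, B3LYP-D3(BJ)/def2-TZVP//B3LYP-D3(BJ)/def2-SVP moves the barrier, counted from the reactant at its lowest located minimum, by 0.2 kcal/mol: the two values count as about the same; both barriers are in electronic energy in the gas phase. Next, set against B3LYP-D3(BJ)/def2-SVP, PBE0-D3(BJ)/def2-TZVP//B3LYP-D3(BJ)/def2-SVP moves the barrier, counted from the reactant at its lowest located minimum, by 0.3 kcal/mol: the two values count as about the same; both barriers are in electronic energy in the gas phase. Then, set against B3LYP-D3(BJ)/def2-SVP, ωB97X-D/def2-SVP//B3LYP-D3(BJ)/def2-SVP moves the barrier, counted from the reactant at its lowest located minimum, by 0.1 kcal/mol: the two values count as about the same; both barriers are in electronic energy in the gas phase.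

Where does the step lead? It leads to the ring on the right, `COc1nnc(-c2cccc([N+](=O)[O-])c2)n1C`. The calculation finds a -53.6 kcal/mol reaction energy at B3LYP-D3(BJ)/def2-SVP in the gas phase, in electronic energy, between the minima at the two ends of the path. The step ends with a -61.1 kcal/mol reaction energy at ωB97M-V/def2-TZVP//B3LYP-D3(BJ)/def2-SVP in the gas phase, in electronic energy, between the minima at the two ends of the path.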